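The bonds to make and to break can be read straight off the drawing: `N#CC[N:6]=[N+:5]=[N-:7].CC[C:4]#[C:3]C>>CC[c:4]1[n:6](CC#N)[n:5][n:7][c:3]1C`. Two bonds have to be made, N6-C4 and N7-C3. None has to be broken outright: no atom leaves, and every atom of both reactants ends up in the product `CC[c:4]1[c:3](C)[n:7][n:5][n:6]1CC#N`. C4-C3 starts as the triple bond of the alkyne and ends as a ring bond.

Take the azide `N#CC[N:6]=[N+:5]=[N-:7]` first. Its chain of three nitrogens runs N6, N5, N7. N6 carries a methylene group, and that methylene group carries the cyano group. N5 is the middle nitrogen, with the formal plus charge, and N7 is the end nitrogen, with the formal minus charge.

Now the alkyne `C[C:3]#[C:4]CC`. C4 and C3 are its two triple-bonded carbons: C4 carries an ethyl group and C3 a methyl group. The two ends of the alkyne differ, so the drawing has to say which goes where: N6 ends up on the ethyl-bearing C4, and N7 on the methyl-bearing C3. Joining both ends ties the three nitrogens and the two carbons into a triazole, a ring of five atoms as drawn. N5-N7 stays in that ring, between the middle nitrogen and the end nitrogen.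

How high is the pass between the two reactants and this ring? Energies are electronic, at B3LYP-D3(BJ)/def2-SVP; the barrier is counted from the complex of the two partners; each number in a solvent rests on single points at the gas-phase geometries and is set against the gas phase; 0.5 kcal/mol or less counts as about the same. N6-C4 and N7-C3 form in the same step. The calculation finds a barrier of 19.2 kcal/mol in the gas phase for closing this ring. With the conductor-like model, acetonitrile raises the barrier by 1.4 kcal/mol; toluene raises it by 0.8 kcal/mol. The methylene group stays between the cyano group and N6 from the azide through to the ring. With SMD, acetonitrile raises the barrier by 1.3 kcal/mol; toluene raises it by 0.2 kcal/mol: the second counts as about the same as in the gas phase. The ethyl group stays on C4 and the methyl group on C3. For toluene SMD leaves the barrier 0.6 kcal/mol below the conductor-like model's, the larger of the two gaps between the models. Charges are IAO charges. The labelled atoms are the three azide nitrogens N6, N5 and N7 and the two alkyne carbons C4 and C3; at them N6-C4 and N7-C3 form, and N6-N5, N5-N7 and C4-C3 change their order. Signs aside, the labelled atoms bear 0.28 e less charge at the transition state than at the reactant end of the path. In every 100 steps computed alike whose labelled atoms bear over 0.10 e less charge, signs aside, at the transition state, acetonitrile in the conductor-like model lowers the barrier in 31, raises it in 31 and leaves it about the same in 38: this step belongs to the 31 with the higher barrier; in SMD acetonitrile raises this step's barrier.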